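Question: for the rearrangement `C[C@]1([CH:2]=[CH2:1])[C:5](=O)[NH:6]1>>C[C@@]12[C:5](=O)[CH2:1][C@@H:2]1[NH:6]2`, what did a forecast from the structures alone say about the barrier, the two forming bonds and the place of the transition state, and what does the calculation give?

The forecaster could see the two drawn structures, the list of changing bonds, the level and the medium. It could see no energy, no length and no bond order. What the structures show is this. The reactant `[CH2:1]=[CH:2][C@]1(C)[NH:6][C:5]1=O` holds a ring of three atoms made of the quaternary carbon, N6 and the carbonyl carbon C5. The quaternary carbon also bears a methyl group and a vinyl group, in which C2 is attached to the ring carbon and C1 is the terminal methylene. Between reactant and product N6-C5 breaks. C1-C5 forms. N6-C2 forms. C2-C1 drops to a single bond. In the product `C[C@]12[NH:6][C@H:2]1[CH2:1][C:5]2=O` the quaternary carbon, N6 and C2 make a ring of three atoms, and the quaternary carbon, C5, C1 and C2 make a ring of four atoms that carries the carbonyl group. The two rings share the bond between the quaternary carbon and C2. The reacting atoms C1, C2, N6 and C5 form a ring of four atoms at the transition state.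

The forecaster reasoned that the amide bond of the small ring should be weak and that this should help the step. It expected, against that, a cost from giving up the alkene's pi bond. It thought that both new bonds would have to close with poor overlap. The forecaster judged C5 to be electrophilic through its carbonyl group, so it expected C1 to attack C5 readily. It expected the nitrogen to close onto C2 with reluctance. The forecaster assumed that the bicyclic product should lie above the reactant in energy, and it concluded that the transition state should therefore be late. Both forming bonds were expected to be fairly short at the saddle point. On these reasons together the forecaster expected a high barrier.

Now the calculation, geometry before energy. The saddle point shows lengths of 1.53 Å for N6-C5 and 1.82 Å for C1-C5 and 1.94 Å for N6-C2 at the transition state. For the breaking bond the reference is N6-C5 measuring 1.36 Å in the reactant as the data set optimised it. For the forming bonds the references are C1-C5 measuring 1.54 Å in the product as the data set optimised it and N6-C2 measuring 1.44 Å.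

A word on terms: by bond order is meant the Wiberg bond order in the IAO basis, by charge the IAO charge, at B3LYP-D3(BJ)/def2-SVP on the data set's geometries. On how far each bond has changed: N6-C5 has made 34% of its change in bond order at the transition state, C1-C5 has made 59% of its change in bond order, and N6-C2 has made 35% of its change in bond order. For the two forming bonds, the bond order of C1-C5 at the transition state, 0.55, is larger than that of N6-C2, 0.36. For the alkene bond the calculation gives a C2-C1 bond order of 1.29 at the transition state. As an average, the three forming and breaking bonds have made 42% of their change in bond order on average.

The charges can be set side by side as well. At the alkene's inner carbon the calculation gives -0.13 e on C2 in the reactant as the data set optimised it, against 0.03 e on C2 at the transition state.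

The energies need a convention: unless something else is named, an energy here is an electronic energy at ωB97X-D3/def2-TZVP in the gas phase, and a barrier is counted from the reactant as the data set optimised it. The energies at ωB97X-D3/def2-TZVP are those of the data set of Grambow, Pattanaik and Green; the set checked that the motion of the imaginary mode fits the bonds that change and reports no path followed down from the saddle point; bond orders, charges and any energy named at B3LYP-D3(BJ)/def2-SVP are ours, on the data set's geometries. The data set lists this step in the opposite direction: the side told here as the reactant is the one that it lists as the product, and the barrier told here is counted from the data set's own energies of the saddle point and of that side. The calculation gives a barrier in electronic energy at ωB97X-D3/def2-TZVP in the gas phase (above the reactant as the data set optimised it) that comes to 70.1 kcal/mol. Between the two sides it gives a -5.2 kcal/mol reaction energy in electronic energy at ωB97X-D3/def2-TZVP in the gas phase (between the two sides as the data set optimised them). For the way back it gives a reverse barrier of 75.4 kcal/mol in electronic energy at ωB97X-D3/def2-TZVP in the gas phase (above the product as the data set optimised it).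

The verdicts come item by item. On the carbon-carbon bond: the blind forecast of 2.05 Å for C1-C5 at the transition state is 0.23 Å longer than the calculated value. On the nitrogen-carbon bond: the forecast of 1.90 Å for N6-C2 is 0.04 Å shorter than the calculated value and counts as a hit. On the place of the transition state: the blind forecast that the transition state would be late does not hold: the transition state is central. On the barrier: the blind forecast of 48.0 kcal/mol for the barrier in electronic energy at ωB97X-D3/def2-TZVP in the gas phase (above the reactant as the data set optimised it) lies 22.1 kcal/mol under the calculated value.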